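How high is the barrier for `O=[C:2]1[C@H:1]2C[C@H](c3nccs3)[C@H:6]([CH:4]=[CH:5]2)[O:7]1>>O=[C:2]=[O:7].c1csc([C@H]2C[CH:1]=[CH:5][CH:4]=[CH:6]2)n1`, and what does its transition state look like?

Seeing these structures, the forecaster thought of the driving force: a very stable triatomic gas would leave and a conjugated diene would form. Let us read the drawing slowly before going on. C1 and C6 are the two bridgeheads. C1 is bonded to the carbonyl carbon C2, C6 is bonded to the ring oxygen O7, and C5-C4 is the double bond between the bridgeheads. C6 is also bonded to the carbon that bears the thiazolyl group. As drawn, from left to right, this step is a retro-Diels-Alder loss of carbon dioxide from the bicyclic adduct of a 2-pyrone and an alkene. In this step C1-C2 and C6-O7 break, C5-C4 drops to a single bond, C1-C5 and C4-C6 each rise to a double bond, and O7-C2 rises to a double bond.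

The forecaster reasoned that two strong bonds would have to be partly broken before the new pi bonds were well developed. It thought that this cost would set the height of the barrier. It reasoned that C6-O7 would be the more polarizable bond and that carboxylate-like character and the allylic nature of C6 would ease its break. It expected C6-O7 to stretch further than C1-C2, with both bonds well beyond normal bonding distance and short of dissociation. The forecaster judged that the large driving force and the considerable stretching would balance, so the transition state should be central.

Now let us turn to the calculation, beginning with your question on height. Unless something else is named, an energy here is an electronic energy at M06-2X/def2-TZVP on geometries from B3LYP-D3(BJ)/def2-SVP in the gas phase and a barrier is counted from the minimum at the reactant end of the path. This step comes with a barrier of 39.9 kcal/mol at M06-2X/def2-TZVP//B3LYP-D3(BJ)/def2-SVP in the gas phase, in electronic energy, above the minimum at the reactant end of the path. The blind forecast of 33.0 kcal/mol for the barrier in electronic energy above the minimum at the reactant end of the path at M06-2X/def2-TZVP//B3LYP-D3(BJ)/def2-SVP in the gas phase lies 6.9 kcal/mol under the calculated value.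

Next comes the saddle point itself, which has a single imaginary frequency of 502i cm-1. In the motion across it, C1-C2 makes up 63% of the stretching of the two breaking bonds in the imaginary mode, and C6-O7 makes up 37% of the stretching of the two breaking bonds in the imaginary mode. Let us take the two bonds one at a time, starting at the carbonyl carbon. The calculation has C1-C2 measuring 1.53 Å at the reactant end of the path, then C1-C2 measuring 1.78 Å at the transition state. The forecast of 2.10 Å for C1-C2 is 0.32 Å longer than the calculated value.

At the other bridgehead, the optimised structure shows C6-O7 measuring 1.45 Å at the reactant end of the path, then C6-O7 measuring 2.20 Å at the transition state. The forecast of 2.22 Å for C6-O7 is 0.02 Å longer than the calculated value and counts as a hit.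

That leaves your question on the look of the transition state, and for it we need bond orders. The charges are IAO charges and the bond orders are of Wiberg's kind, in the IAO basis, at B3LYP-D3(BJ)/def2-SVP. The two breaking bonds show a bond order of 0.60 for C1-C2 at the transition state and a bond order of 0.26 for C6-O7. In the ring and in the departing fragment, the saddle point carries a bond order of 1.27 for C1-C5, a bond order of 1.45 for C4-C6 and a bond order of 1.50 for O7-C2. The drawn double bond stands at a bond order of 1.44 for C5-C4. Counted as progress, C1-C2 stands at 36% of its change in bond order, and C6-O7 stands at 71% of its change in bond order. On average the two breaking bonds stand at 54% of their change in bond order. The blind forecast that the transition state would be central holds: the transition state is central.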